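The forecaster asked first which ends of the two molecules should meet. The reaction as drawn is `C/[N+:8]([CH2-:5])=[CH:2]\[C:3](C)=O.C1CC1[C:1]#[CH:9]>>C[N:8]1[CH2:5][CH:9]=[C:1](C2CC2)[C@H:2]1[C:3](C)=O`. As drawn, from left to right, this step is a 1,3-dipolar cycloaddition of an azomethine ylide to an alkyne. Partner A is `[CH2-:5]/[N+:8](C)=[CH:2]/[C:3](C)=O`, which bears C2, C3, C5 and N8, and partner B is `[CH:9]#[C:1]C1CC1`, which bears C1 and C9. C5 bears two hydrogens, C2 bears one hydrogen and the acetyl group, C9 bears one hydrogen, and C1 bears the cyclopropyl ring. Two bonds form, C2-C1 and C5-C9. The product as drawn holds a five-membered ring.

The forecaster reasoned that C5 would be the more nucleophilic end of partner A. The forecaster thought that the acetyl group would pull charge away from C2 and leave that end less reactive. C9 was expected to be the easier alkyne carbon to reach. The forecaster concluded that C5-C9 should be clearly shorter than C2-C1 at the transition state. The forecaster reasoned that the acetyl group would take away some of the ylide's reactivity and that the alkyne should be only modestly activated. The forecaster judged the height of the barrier from those two points. The forecaster expected a strongly exothermic reaction, since two pi bonds would become two sigma bonds and a ring. The forecaster concluded that the transition state should sit early, with both forming distances long.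

Each of these claims needs a number before it can count for anything. What has to be known first? The height of the climb comes first, and that needs a convention. Here the level is ωB97M-V/def2-TZVP//B3LYP-D3(BJ)/def2-SVP in the gas phase, the energies are given in electronic energy and a barrier is counted from the separated molecules, unless something else is named. The calculation gives a barrier that comes to 5.1 kcal/mol above the separated molecules, in electronic energy at ωB97M-V/def2-TZVP//B3LYP-D3(BJ)/def2-SVP in the gas phase. The blind forecast of 11.0 kcal/mol for the barrier in electronic energy above the separated molecules at ωB97M-V/def2-TZVP//B3LYP-D3(BJ)/def2-SVP in the gas phase proved 5.9 kcal/mol too high.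

What separates the two ends of the step? The answer is a -75.5 kcal/mol reaction energy between the separate, relaxed molecules of the two sides, in electronic energy at ωB97M-V/def2-TZVP//B3LYP-D3(BJ)/def2-SVP in the gas phase.

Is there one saddle point, and is it genuine? The path runs in one stage. The saddle point carries a single imaginary frequency of 363i cm-1. There the acetyl carbonyl group is s-cis to the reacting C2-N8 double bond.

What does it cost to bring each partner into that shape? The electronic distortion energy of partner A at B3LYP-D3(BJ)/def2-SVP in the gas phase, 7.8 kcal/mol, and that of partner B, 8.5 kcal/mol, are about the same. Against this cost stands an electronic interaction energy of -14.6 kcal/mol between the two distorted partners at the transition state at B3LYP-D3(BJ)/def2-SVP in the gas phase.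

Now the geometry, one forming bond at a time. How far apart are the atoms of the bond at the methylene end? The optimised structure has C5-C9 at 2.24 Å at the transition state. The forecast of 2.22 Å for C5-C9 proved 0.02 Å too short, which counts as a hit. And at the end that bears the acetyl group? There the structure has C2-C1 at 2.58 Å at the transition state. The forecast of 2.52 Å for C2-C1 proved 0.06 Å too short, which counts as a hit. For comparison, the finished bonds stand at C5-C9 at 1.50 Å at the product end of the path and C2-C1 at 1.53 Å.

Distances alone leave open how much bonding exists at the saddle point, so a second measure is needed. Bond orders are Wiberg bond orders in the IAO basis and charges are IAO charges, at B3LYP-D3(BJ)/def2-SVP. The forming bonds carry a bond order of 0.30 for C5-C9 at the transition state and a bond order of 0.18 for C2-C1. Of the bonds already in place, the structure holds a bond order of 2.55 for C1-C9, a bond order of 1.38 for C5-N8 and a bond order of 1.18 for C2-C3.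

How far has each forming bond come? C5-C9 has covered 29% of the way to its product bond order, and C2-C1 has covered 18% of the way to its product bond order. On average the two forming bonds stand at 24% of their change in bond order. Set side by side, the two bonds give a synchronicity of 0.77 at the transition state. One question remains, the place of the saddle point along the path: the blind forecast that the transition state would be early holds: the transition state is early.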